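`C[C:9](=[CH2:7])[CH2:3][S@@:6](C)=[O:2]`

The bonds at issue are C7-O2, to be made, and C3-S6, to be broken, in `C[C:9](=[CH2:7])[CH2:3][S@@:6](C)=[O:2]>>C[C:9]([CH2:7][O:2][S:6]C)=[CH2:3]`. As drawn, from left to right, this step is a [2,3]-sigmatropic rearrangement of an allylic sulfoxide or selenoxide (the Mislow-Evans type). The reactant `[CH2:7]=[C:9](C)[CH2:3][S@@:6](C)=[O:2]` is a sulfoxide: S6 carries O2, a methyl group and C3, and it is drawn with a defined configuration. C3 is a methylene carbon joined to C9, and C9 bears a methyl group and a double bond to the methylene end C7. The product `[CH2:3]=[C:9](C)[CH2:7][O:2][S:6]C` is a sulfenate ester, with C7 bound to O2 and O2 bound to S6; S6 is two-coordinate there and is no stereocentre. S6-O2 drops to a single bond, C7-C9 drops to a single bond, and C9-C3 rises to a double bond. At the saddle point the reacting atoms C7, C9, C3, S6 and O2 form a ring of five atoms. Barriers are heights above the reactant at its lowest located minimum; every structure stays as optimised in the gas phase; a solvent model changes the energy alone; the barriers told here are electronic energies, all at B3LYP-D3(BJ)/def2-SVP. For this step the calculation gives a barrier of 15.2 kcal/mol in the gas phase and of 16.9 kcal/mol in a conductor-like polarizable continuum model of toluene: the change of medium shifts the barrier by +1.7 kcal/mol. Across the 157 steps counted in this class, the shift of the barrier has +1.5 kcal/mol as its median and +1.0 kcal/mol to +1.8 kcal/mol as the span of eight in ten; this step belongs to those counted and lies within that span. Should a further step of the class come up, its barrier in the gas phase plus 1.5 kcal/mol stands for the one in the conductor-like model of toluene; the margin on that is 0.5 kcal/mol, the span's greatest distance from the median; what the margin covers is the shift's spread among the counted steps, not a model's error. With this step's own numbers the rule reads 15.2 kcal/mol plus 1.5 kcal/mol, or 16.7 kcal/mol, while the conductor-like model of toluene gives 16.9 kcal/mol, a distance of 0.2 kcal/mol, inside the margin; without the 1.5 kcal/mol of the rule the gap is 1.7 kcal/mol. With the geometries unchanged, a better level, ωB97M-V/def2-TZVP, gives this step a gas-phase barrier of 28.7 kcal/mol.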